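`C[C:9]#[N+:7][N-:2]/[CH:3]=[N:1]/C(F)(F)F`

C9-N1 is the bond to make in `C[C:9]#[N+:7][N-:2]/[CH:3]=[N:1]/C(F)(F)F>>C[c:9]1[n:7][n:2][cH:3][n:1]1C(F)(F)F`, and the drawing breaks none. As drawn, from left to right, this step is a ring closure of an N-imidoyl nitrile imine to a 4H-1,2,4-triazole.

Notes on the reactant, `C[C:9]#[N+:7][N-:2]/[CH:3]=[N:1]/C(F)(F)F`: an open chain of five heavy atoms runs from C9 to N1, with a substituent at each end. C9 carries a methyl group and is triple-bonded to N7. N7 has the formal plus charge and is singly bonded to N2, which has the formal minus charge. N2 is singly bonded to C3, a carbon with one hydrogen, and C3 is double-bonded to N1. N1 carries the trifluoromethyl group, directly on nitrogen. So the two atoms that have to meet are the two chain ends, C9 and N1.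

Now the bond changes, as drawn. C9-N1 forms and closes the ring. C3-N1 drops to a single bond. N2-C3 rises to a double bond. C9-N7 goes from triple in the reactant to double in the ring.

The product, `C[c:9]1[n:7][n:2][cH:3][n:1]1C(F)(F)F`, is a neutral five-membered ring with both formal charges gone: C9 now bears the methyl group and two ring bonds, and N1 bears the trifluoromethyl group and two ring bonds.

The two barriers told here count from the reactant at its lowest located minimum; in this class one molecule passes through the saddle point; all at B3LYP-D3(BJ)/def2-SVP, geometries and harmonic frequencies too, as an ideal gas at 298.15 K and 1 atm. A free energy of activation holds more than the electronic barrier: the changes in zero-point energy and thermal enthalpy, and the entropy change times minus the temperature. A correction of +0.5 kcal/mol leads from this step's barrier of 6.9 kcal/mol in electronic energy to 7.4 kcal/mol in free energy. A lone molecule gives up neither its translation nor much of its rotation on the way up, so the entropy term stays small: +1.7 kcal/mol. Among 33 steps of this class the correction runs from +0.4 kcal/mol to +1.2 kcal/mol in four cases of five, with +0.7 kcal/mol as its median; the step told here lies inside that range. An estimate for a further step of the class: its electronic barrier and 0.7 kcal/mol on top, give or take 0.5 kcal/mol; at least four counted steps in five bear that out. Here: 6.9 kcal/mol plus 0.7 kcal/mol makes 7.6 kcal/mol, against 7.4 kcal/mol computed: 0.2 kcal/mol apart, inside the margin.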